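`C[S:4]Cc1ccc(F)cc1.C[CH2:1][Cl:8]`

How high is the barrier when this sulfide takes up an ethyl group from the chloride, and what does that number mean? One saddle point can carry several numbers, and we will take them one at a time.

Look at the structures first. The sulfur S4 sits between a methyl group and a benzyl group, and the ring of that benzyl group bears a fluorine atom para to the methylene link. In the chloride, C1 is a methylene carbon that carries a methyl group and the chlorine Cl8. Here is the reaction as drawn: `C[S:4]Cc1ccc(F)cc1.C[CH2:1][Cl:8]>>C[S@+:4](Cc1ccc(F)cc1)[CH2:1]C.[Cl-:8]`. The bond S4-C1 forms and the bond C1-Cl8 breaks, leaving a positively charged sulfur and a chloride anion.

As drawn, from left to right, this step is a bimolecular alkylation of a sulfide by an alkyl halide to a sulfonium salt.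

What would one foresee from these drawings alone? The forecaster reasoned that neither group on sulfur conjugates strongly with its lone pair. It expected S4 to stay a moderately good nucleophile. The forecaster judged the benzyl group and the fluorine too remote to change the barrier much. Chloride should be only a moderate leaving group. The forecaster argued that charge is created along the path, so the gas-phase barrier would be high. The medium should stabilise the polar transition state, but such alkylations should remain intrinsically slow. For the end of the path, the forecaster reasoned that charge separation stays costly even with solvation. It thought that the new carbon-sulfur bond is weaker than the carbon-chlorine bond that is lost. The forecaster expected the products to lie above the reactants.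

Now for the energies. What follows is electronic energy at ωB97M-V/def2-TZVP on geometries from B3LYP-D3(BJ)/ma-def2-SVP (with p functions on hydrogen) in a conductor-like polarizable continuum model of acetonitrile wherever nothing else is named, with each barrier counted from the separated molecules; the geometries were optimised in that medium too. The calculation gives a 22.3 kcal/mol barrier in electronic energy above the separated molecules at ωB97M-V/def2-TZVP//B3LYP-D3(BJ)/ma-def2-SVP (with p functions on hydrogen) in a conductor-like polarizable continuum model of acetonitrile. The blind forecast of 26.0 kcal/mol for the barrier in electronic energy above the separated molecules at ωB97M-V/def2-TZVP//B3LYP-D3(BJ)/ma-def2-SVP (with p functions on hydrogen) in a conductor-like polarizable continuum model of acetonitrile lies 3.7 kcal/mol over the calculated value.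

Next, ask where the count begins. It has two possible starting points: the separated molecules and the complex that they form. From the complex, the same saddle point carries a 27.1 kcal/mol barrier in electronic energy above the complex of the two partners at ωB97M-V/def2-TZVP//B3LYP-D3(BJ)/ma-def2-SVP (with p functions on hydrogen) in a conductor-like polarizable continuum model of acetonitrile. Counted from the complex of the two partners the barrier in electronic energy at B3LYP-D3(BJ)/ma-def2-SVP (with p functions on hydrogen) in a conductor-like polarizable continuum model of acetonitrile is 5.5 kcal/mol higher than counted from the separated molecules. One caution: in a basis of this size each partner borrows the other's basis functions once the two are close, which lowers the complex and the transition state by a few kcal/mol against the separated molecules (basis-set superposition).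

Now keep those geometries and vary the level. With the saddle point and the minima on both sides kept as optimised at B3LYP-D3(BJ)/ma-def2-SVP (with p functions on hydrogen), the barrier in electronic energy above the separated molecules in a conductor-like polarizable continuum model of acetonitrile comes to 13.1 kcal/mol at B3LYP-D3(BJ)/ma-def2-SVP (with p functions on hydrogen), 15.8 kcal/mol at B3LYP-D3(BJ)/def2-TZVP, 22.4 kcal/mol at ωB97X-D/def2-TZVP and 22.3 kcal/mol at ωB97M-V/def2-TZVP.

The medium comes last. Going from the gas phase to a conductor-like polarizable continuum model of dichloromethane at B3LYP-D3(BJ)/ma-def2-SVP (with p functions on hydrogen), both on the geometries optimised in a conductor-like polarizable continuum model of acetonitrile, in electronic energy, lowers the barrier, counted from the separated molecules, by 10.6 kcal/mol. Next, going from the gas phase to a conductor-like polarizable continuum model of acetonitrile at B3LYP-D3(BJ)/ma-def2-SVP (with p functions on hydrogen), both on the geometries optimised in a conductor-like polarizable continuum model of acetonitrile, in electronic energy, lowers the barrier, counted from the separated molecules, by 12.0 kcal/mol. Finally, going from the gas phase to a conductor-like polarizable continuum model of water at B3LYP-D3(BJ)/ma-def2-SVP (with p functions on hydrogen), both on the geometries optimised in a conductor-like polarizable continuum model of acetonitrile, in electronic energy, lowers the barrier, counted from the separated molecules, by 12.3 kcal/mol.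

Where does the step lead? The step has a reaction energy in electronic energy between the separate, relaxed molecules of the two sides at ωB97M-V/def2-TZVP//B3LYP-D3(BJ)/ma-def2-SVP (with p functions on hydrogen) in a conductor-like polarizable continuum model of acetonitrile that comes to -0.6 kcal/mol. The blind forecast of 8.0 kcal/mol for the reaction energy in electronic energy between the separate, relaxed molecules of the two sides at ωB97M-V/def2-TZVP//B3LYP-D3(BJ)/ma-def2-SVP (with p functions on hydrogen) in a conductor-like polarizable continuum model of acetonitrile lies 8.6 kcal/mol over the calculated value. It also has a reaction energy in electronic energy between the minima at the two ends of the path at ωB97M-V/def2-TZVP//B3LYP-D3(BJ)/ma-def2-SVP (with p functions on hydrogen) in a conductor-like polarizable continuum model of acetonitrile that comes to -2.7 kcal/mol. The path shows a reaction energy in electronic energy between the minima at the two ends of the path at B3LYP-D3(BJ)/ma-def2-SVP (with p functions on hydrogen) in a conductor-like polarizable continuum model of acetonitrile that comes to -6.4 kcal/mol.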